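What comes apart in this bicyclic ester, and which bonds change on the way: `COC(=O)[C:2]1=[C:1](C(F)F)[C@@H:4]2O[C@H:8]1[CH:7]=[CH:5]2>>COC(=O)[c:2]1[c:1](C(F)F)[cH:4]o[cH:8]1.[CH:5]#[CH:7]`?

Let us read the groups off the drawing. C2 carries the methyl ester group and C1 carries the difluoromethyl group, and these two carbons share a double bond. C4 is bonded to C1, C8 is bonded to C2, and each of these two bridgehead carbons bears one hydrogen. One oxygen atom links C4 and C8. C5 and C7 share the second double bond, and each bears one hydrogen; C5 is bonded to C4 and C7 is bonded to C8. The reactant `COC(=O)[C:2]1=[C:1](C(F)F)[C@H:4]2[CH:5]=[CH:7][C@@H:8]1O2` is therefore a six-membered carbon ring, running C1, C2, C8, C7, C5, C4, spanned by that oxygen atom.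

As drawn, from left to right, this step is a retro-Diels-Alder loss of an alkyne from a 7-oxanorbornadiene to a furan.

Now the bonds. Two bonds break, C4-C5 and C8-C7, and these are the two links between the bridgehead carbons and the unit of C5 and C7. No bond forms between atoms that were separate in the reactant: the four remaining changes are changes of order. C7-C5 rises to a triple bond, and this unit is set free as the alkyne `C#C`, each of its carbons keeping its hydrogen. The atoms left behind make up the furan `COC(=O)[c:2]1[cH:8]o[cH:4][c:1]1C(F)F`, a newly aromatic five-membered ring of C1, C2, C8, the oxygen and C4: C1-C2 drops to a single bond, C4-C1 rises to a double bond, and C2-C8 rises to a double bond.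

B3LYP-D3(BJ)/def2-SVP, gas phase, for energies, geometries and harmonic frequencies alike; in this class one molecule passes through the saddle point, and both barriers count from the reactant at its lowest located minimum. Vibrations keep half a quantum each even at absolute zero: the zero-point energy; its change on the way to the saddle point goes into the barrier. 36.9 kcal/mol in electronic energy, 33.6 kcal/mol with zero-point energy: a correction of -3.3 kcal/mol. 196 reactions of the class are counted: their median correction is -2.9 kcal/mol, and four of five run from -3.4 kcal/mol to -2.3 kcal/mol. Taking 2.9 kcal/mol off the electronic barrier of each of these reactions gave the one with zero-point energy to within 0.6 kcal/mol in at least four cases in five: the margin to keep. What the median correction gives here, 34.0 kcal/mol, misses the computed 33.6 kcal/mol by 0.4 kcal/mol: inside the margin.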